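`C=C=[C:9](C)/[C:8](=[CH:1]\O)[NH2:4]`

On the central carbon-carbon double bond of the reactant, C8 carries an amino group through N4, and C1 carries a hydroxyl group and one hydrogen. The third substituent of C8 is C9, a carbon that bears a methyl group and is itself one end of an allene: C9 is doubly bonded to the central allene carbon, which is in turn doubly bonded to a terminal methylene. The case under discussion is drawn as `C=C=[C:9](C)/[C:8](=[CH:1]\O)[NH2:4]>>C=C=[C:9](C)[CH:1](O)[C-:8]=[NH2+:4]`. What is called its class here: steps of two public data sets, computed anew, whose bonds form, break and change in order between the same elements and in the same pattern as this one's.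

The reactant `C=C=[C:9](C)/[C:8]([NH2:4])=[CH:1]\O` is an uncharged open chain with no ring. Between the two drawn structures, one bond forms and one breaks. C8-C9 breaks and C9-C1 forms: the carbon that carries the methyl group and the allene unit leaves C8 and ends on C1, the neighbouring atom. As drawn, the methyl group and both allene double bonds appear unchanged on either side of the arrow, and the hydroxyl group remains on C1. Two further bonds change in order. C8-C1 drops to a single bond, and C8-N4 rises to a double bond. At the saddle point, C9, C8 and C1 form a three-membered ring, and C8-N4 lies outside it. What is new in the product `C=C=[C:9](C)[CH:1](O)[C-:8]=[NH2+:4]` is the C9-C1 bond and the charge separation: C1 now bears C9 in addition to its hydroxyl group and hydrogen, C8 has two neighbours and a formal negative charge, and N4, with its two hydrogens, has a formal positive charge.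

Gas phase, electronic energies, barriers from the minimum at the reactant end of the path; the geometries come from B3LYP-D3(BJ)/def2-SVP. From M06-2X/def2-TZVP to ωB97M-V/def2-TZVP this step's barrier goes from 63.1 kcal/mol to 63.1 kcal/mol: by 0.0 kcal/mol. Its class, 116 steps computed alike, has a median of -0.3 kcal/mol for that change, with eight of ten from -1.1 kcal/mol to +0.6 kcal/mol: this step lies inside that span. The class's median move, -0.3 kcal/mol, is small: what counts on a next step of this class computed alike is the allowance: the barrier at M06-2X/def2-TZVP with the median added came within 0.9 kcal/mol of the barrier at ωB97M-V/def2-TZVP in eight of ten or more of these steps. For this step too the sum came within the allowance: 62.8 kcal/mol, 0.3 kcal/mol from its barrier at ωB97M-V/def2-TZVP; with nothing added the two barriers lie 0.0 kcal/mol apart; this step is itself among the 116 steps counted.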